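I read the drawing before anything else: `FC(F)(F)[C:2]#[CH:6].c1ccc2c(c1)O[B:7]([Cl:8])O2>>FC(F)(F)/[C:2](=[CH:6]/[Cl:8])[B:7]1Oc2ccccc2O1`. C2 carries the trifluoromethyl group and is joined to C6 by a triple bond. C6 carries one hydrogen. B7 carries Cl8 and two oxygens. Those two oxygens belong to a five-membered ring with B7, and that ring is fused to a benzene ring. On the right, B7 is bonded to C2 and Cl8 is bonded to C6. So C2-B7 forms, C6-Cl8 forms and B7-Cl8 breaks. C2-C6 is drawn triple on the left and double on the right.

The step drawn here, read from left to right, is a haloboration of an alkyne, boron and the halogen adding to one side over four centres.

The saddle point and the minima on both sides were optimised at B3LYP-D3(BJ)/def2-SVP, in gas phase. Every other level here is a single point on those structures. Three questions stay open for me. How high is the barrier at each level? What does each level give for the whole step? How far does each other level stand from the level of the optimisation?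

I fix the convention now: energies are given in electronic energy at B3LYP-D3(BJ)/def2-SVP in the gas phase and a barrier is counted from the separated molecules, unless something else is named.

I begin with the level of the optimisation, where the calculation has a barrier that comes to 25.3 kcal/mol in electronic energy above the separated molecules at B3LYP-D3(BJ)/def2-SVP in the gas phase. I write that down and take the next level. Here I get a barrier that comes to 32.5 kcal/mol in electronic energy above the separated molecules at B3LYP/6-31G(d)//B3LYP-D3(BJ)/def2-SVP in the gas phase. One level remains, and it yields a barrier that comes to 30.7 kcal/mol in electronic energy above the separated molecules at B3LYP-D3(BJ)/def2-TZVP//B3LYP-D3(BJ)/def2-SVP in the gas phase.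

Now I turn to the whole step, from the reactants to the product. Again I begin with the level of the optimisation, which has a reaction energy of -28.6 kcal/mol in electronic energy between the separate, relaxed molecules of the two sides at B3LYP-D3(BJ)/def2-SVP in the gas phase. The next level in my list gives a reaction energy of -25.3 kcal/mol in electronic energy between the separate, relaxed molecules of the two sides at B3LYP/6-31G(d)//B3LYP-D3(BJ)/def2-SVP in the gas phase. The last one gives a reaction energy of -25.0 kcal/mol in electronic energy between the separate, relaxed molecules of the two sides at B3LYP-D3(BJ)/def2-TZVP//B3LYP-D3(BJ)/def2-SVP in the gas phase.

Back to the saddle point, one level at a time. With B3LYP-D3(BJ)/def2-SVP as the reference, B3LYP/6-31G(d)//B3LYP-D3(BJ)/def2-SVP gives a barrier, counted from the separated molecules, that is 7.2 kcal/mol higher, in electronic energy in the gas phase. I note that and take the remaining level. With B3LYP-D3(BJ)/def2-SVP as the reference, B3LYP-D3(BJ)/def2-TZVP//B3LYP-D3(BJ)/def2-SVP gives a barrier, counted from the separated molecules, that is 5.4 kcal/mol higher, in electronic energy in the gas phase.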